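Notes to self on this one. Frontier orbitals first, and the molecules get their names here: partner A is `[CH2:5]=[CH:3]/[CH:1]=[CH:7]/[N+](=O)[O-]`, which bears C1, C3, C5 and C7, and partner B is `C/[CH:8]=[CH:6]\C(=O)CC`, which bears C6 and C8. Partner A has the HOMO of partner A at -7.6 eV at B3LYP-D3(BJ)/def2-SVP and the LUMO of partner A at -2.9 eV at B3LYP-D3(BJ)/def2-SVP. Partner B has the HOMO of partner B at -6.7 eV at B3LYP-D3(BJ)/def2-SVP and the LUMO of partner B at -1.5 eV at B3LYP-D3(BJ)/def2-SVP. Which filled orbital faces which empty one across the narrower gap? The gap from the HOMO of partner A to the LUMO of partner B at B3LYP-D3(BJ)/def2-SVP, 6.1 eV, is larger than the gap from the HOMO of partner B to the LUMO of partner A at B3LYP-D3(BJ)/def2-SVP, 3.8 eV.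

Now the drawing itself, left side to right side: `O=[N+]([O-])/[CH:7]=[CH:1]/[CH:3]=[CH2:5].CCC(=O)/[CH:6]=[CH:8]\C>>CCC(=O)[C@@H:6]1[CH2:5][CH:3]=[CH:1][C@H:7]([N+](=O)[O-])[C@@H:8]1C`. The step drawn here, read from left to right, is a Diels-Alder reaction.

Reading it off the structures: C5-C6 forms and C7-C8 forms, and these are the two new bonds. C6-C8 drops to a single bond. In partner A, C5-C3 and C1-C7 each drop to a single bond, and C3-C1 rises to a double bond. The product carries a six-membered carbon ring. The nitro group stays on C7, the propanoyl group stays on C6 and the methyl group stays on C8. The methylene end C5 ends up bonded to C6, and C7 ends up bonded to C8. Questions to keep open: do the two new bonds grow in step, or does one of them run ahead? Where between reactants and product does the saddle point lie? Which partner hands over electrons?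

The transition state in the calculation is the endo one, its six reacting atoms forming a ring. The optimised structure has lengths of 2.28 Å for C5-C6 and 2.24 Å for C7-C8 at the transition state. The same two bonds finish as C5-C6 at 1.53 Å at the product end of the path and C7-C8 at 1.54 Å. The bond orders are of Wiberg's kind, in the IAO basis and the charges are IAO charges, at B3LYP-D3(BJ)/def2-SVP. The bond order of C5-C6 at the transition state, 0.34, and that of C7-C8, 0.34, are about the same. In terms of progress, C5-C6 has covered 34% of the way to its product bond order at the transition state, and C7-C8 has covered 35% of the way to its product bond order. Along the path C7-C8 and C5-C6 change together, and the path runs in one stage. Where does that place the saddle point? On average the two forming bonds stand at 34% of their change in bond order at the transition state, and the saddle point is early. And the electrons? Partner B has given up 0.03 e of charge at the transition state, and partner A has taken up 0.03 e of charge at the transition state.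

Now the energies, and the convention for them: unless something else is named, barriers are counted from the separated molecules and given in electronic energy, in the gas phase, at ωB97M-V/def2-TZVP//B3LYP-D3(BJ)/def2-SVP. How high is the saddle point above the starting molecules? The calculation gives a barrier that comes to 17.1 kcal/mol in electronic energy above the separated molecules at ωB97M-V/def2-TZVP//B3LYP-D3(BJ)/def2-SVP in the gas phase. Next, the cost of bending each partner into its transition-state shape. The electronic distortion energy of partner B at B3LYP-D3(BJ)/def2-SVP in the gas phase, 9.9 kcal/mol, is smaller than that of partner A, 19.7 kcal/mol. The 19.7 kcal/mol of electronic energy to distort partner A, the 9.9 kcal/mol of electronic energy to distort partner B and the electronic interaction energy of -18.8 kcal/mol between them add up to the barrier of 10.8 kcal/mol in electronic energy above the separated molecules at B3LYP-D3(BJ)/def2-SVP in the gas phase. Where does the step end? It closes with a -46.6 kcal/mol reaction energy in electronic energy between the separate, relaxed molecules of the two sides at ωB97M-V/def2-TZVP//B3LYP-D3(BJ)/def2-SVP in the gas phase.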